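Substituents first. In the reactant, `O=[N+]([O-])c1cccc([C:9]2=[CH:1][C@H:3]3O[C@@H:2]2[CH:6]=[CH:4]3)c1`, the one group beyond hydrogen on any labelled carbon is an aryl group on C9: a benzene ring with a nitro group meta to the ring carbon that is joined to C9. C1, the other end of the C9-C1 double bond, carries one hydrogen and stands next to the aryl-bearing C9. C2 and C3 are the two bridgeheads: each carries one hydrogen and the bridging oxygen. C2 is the bridgehead joined to C9, and C3 is the one joined to C1. C4 and C6 make up the other carbon-carbon double bond and carry one hydrogen each, with no substituent at all. So the aryl group sits on one alkene bridge, and the other alkene bridge is bare.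

The whole reaction, with its labels: `O=[N+]([O-])c1cccc([C:9]2=[CH:1][C@H:3]3O[C@@H:2]2[CH:6]=[CH:4]3)c1>>O=[N+]([O-])c1cccc(-[c:9]2[cH:1][cH:3]o[cH:2]2)c1.[CH:4]#[CH:6]`. The step drawn here, read from left to right, is a retro-Diels-Alder loss of an alkyne from a 7-oxanorbornadiene to a furan.

The reactant has three bridges between C2 and C3: the oxygen, the C9-C1 unit and the C6-C4 unit. Reading the labelled atoms across the arrow, two bonds break: C3-C4 and C2-C6. These are the two bonds that tie the C6-C4 unit to the bridgeheads, and with both gone that unit leaves as `[CH:4]#[CH:6]`, bearing just its two hydrogens. No bond forms between atoms that were apart in the reactant. The rest is a change of bond order. C6-C4 rises to a triple bond. C3-C1 rises to a double bond, C9-C2 rises to a double bond, and C1-C9 drops to a single bond. The five-membered ring of oxygen, C2, C9, C1 and C3 is already there in the reactant and it stays: it becomes the ring of the furan `O=[N+]([O-])c1cccc(-[c:9]2[cH:1][cH:3]o[cH:2]2)c1`. The aryl group stays on C9, and the nitro group is untouched. C9 ends as a furan carbon flanked by C1 and C2, with C2 joined to the oxygen. The hydrogens on C1, C2 and C3 stay where they are.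

At B3LYP-D3(BJ)/def2-SVP in the gas phase: electronic energies, counted from the minimum at the reactant end of the path; a bond's progress is the share made of its change in Wiberg bond order between the path's two ends. 36.8 kcal/mol up to the saddle point, +9.2 kcal/mol from end to end of the path. At the saddle point C3-C4 measures 2.23 Å (bond order 0.36) and C2-C6 measures 2.09 Å (bond order 0.42). There the two breaking bonds have come 60% of their way on the mean; in its class, 90 steps computed alike, the median is 60% and eight of ten lie between 59% and 62%: this step lies at that median. Cut in two at their median reaction energy, +11.2 kcal/mol, these steps part so: the less uphill half has its saddle points at a median of 60%, the other half at 61%: in this class the two halves do not part clearly; this step is of the less uphill half. Three classes, computed alike and ordered by their median reaction energies, each with that median and, behind it, the median of how far the bonds have come at its saddle points: an addition of a singlet carbene to an alkyne (a cyclopropene forms), 45 steps: -66.8 kcal/mol, 26%; a 1,3-dipolar cycloaddition of a diazo compound to an alkene, 657 steps: -23.3 kcal/mol, 34%; this step's class, 90 steps: +11.2 kcal/mol, 60%. At the more reliable ωB97M-V/def2-TZVP the median reaction energy for the 1,3-dipolar cycloaddition of a diazo compound to an alkene would be about -31 kcal/mol in place of -23.3 kcal/mol.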